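Student: In `[H]/N=C(\N)CC(C)N`, which bond moves first when it falls apart into propene and guanidine, and how high is the climb?

Start with what is drawn, using the labels of `[H]/N=[C:8](\N)[CH2:5][CH:1](C)[NH2:9]`. C8 is the amidine carbon. It carries an imine nitrogen, an amino group and the methylene carbon C5. C5 is joined to C1, and C1 bears a methyl group and the amine nitrogen N9. The products are `[CH2:5]=[CH:1]C` and `N=[C:8](N)[NH2:9]`. To get there, C8-N9 forms, C5-C8 breaks and C1-N9 breaks, and C1-C5 rises to a double bond. The four reacting atoms C8, C5, C1 and N9 make up a ring of four atoms at the transition state.

A forecaster who saw only the structures worked as follows. The forecaster reasoned that the amine nitrogen is a nucleophile and the amidine carbon an electrophile, so the path should open with N9 attacking C8. It expected the new bond to be the earlier event, with the cut between C5 and C8 coming afterwards. The forecaster judged that the transition state would be central, since the addition should be advanced there and the fragmentation unfinished. It pictured a path that would show two stages, addition and then cleavage of the carbon-carbon bond. The forecaster thought that cutting two bonds within so small a cyclic array should cost a great deal of energy.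

Now follow the calculated path. Two conventions are needed: the level is B3LYP-D3(BJ)/def2-SVP in the gas phase and the energies are given in electronic energy, unless something else is named; a barrier is counted from the minimum at the reactant end of the path. Also, by bond order is meant the Wiberg bond order in the IAO basis, by charge the IAO charge.

Look at the reactant end of the stretch and ask where N9 stands relative to C8 and what the other two bonds are like: at 2% of the stretch of the path in which the bonds change the electronic energy at B3LYP-D3(BJ)/def2-SVP in the gas phase is 32.1 kcal/mol above the minimum at the reactant end of the path, with C8-N9 at 2.09 Å (bond order 0.14), C5-C8 at 1.56 Å (0.95), C1-N9 at 1.47 Å (0.99).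

From here, keep your eye on the same three bonds and on where each passes its midpoint. For the new bond, C8-N9 is half changed at 27% of the stretch of the path in which the bonds change. For the carbon-carbon bond, C5-C8 is half changed at 55% of that stretch. For the bond that ties N9 to the chain, C1-N9 is half changed at 74% of that stretch. On the sequence: the blind forecast that C8-N9 would change before C5-C8 along the path holds: along the path C5-C8 lags behind C8-N9. The remaining pair that the calculation ranks involves N9 on both sides: along the path C1-N9 lags behind C8-N9.

Where is the top? In the calculation, the transition state comes at 67% of the stretch of the path in which the bonds change. At the summit itself, at 67% of the stretch of the path in which the bonds change the electronic energy at B3LYP-D3(BJ)/def2-SVP in the gas phase is 75.3 kcal/mol above the minimum at the reactant end of the path, with C8-N9 at 1.51 Å (bond order 0.86), C5-C8 at 2.26 Å (0.29), C1-N9 at 1.70 Å (0.66). As to its position, the blind forecast that the transition state would be central does not hold: judged by how far the bond changes have come, the transition state is late. The forecast that the path would run in two stages does not hold: the path runs in one stage.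

How high is it? The top of the path amounts to a 75.3 kcal/mol barrier in electronic energy above the minimum at the reactant end of the path at B3LYP-D3(BJ)/def2-SVP in the gas phase. A single-point energy on the same geometries yields a 77.1 kcal/mol barrier in electronic energy above the minimum at the reactant end of the path at ωB97M-V/def2-TZVP//B3LYP-D3(BJ)/def2-SVP in the gas phase. Regarding the height, the blind forecast of 50.0 kcal/mol for the barrier in electronic energy above the minimum at the reactant end of the path at B3LYP-D3(BJ)/def2-SVP in the gas phase lies 25.3 kcal/mol under the calculated value.

Finally, look at the product end, where the guanidine and propene fragments can be checked bond by bond: at 98% of the stretch of the path in which the bonds change the electronic energy at B3LYP-D3(BJ)/def2-SVP in the gas phase is 42.3 kcal/mol above the minimum at the reactant end of the path, with C8-N9 at 1.41 Å (bond order 1.05), C5-C8 at 2.65 Å (0.01), C1-N9 at 2.16 Å (0.11).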